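`[CH:4]#[N+:5][O-:1].CC[C:6](C)=[CH2:9]>>CC[C@@:6]1(C)[O:1][N:5]=[CH:4][CH2:9]1`

`Cl[C:4]#[N+:5][O-:1].CC[C:6](C)=[CH2:9]>>CC[C@:6]1(C)[O:1][N:5]=[C:4](Cl)[CH2:9]1`

The pair shown is made of two reactions of a single class: from left to right as drawn, a 1,3-dipolar cycloaddition of a nitrile oxide to an alkene each time.

The alkene is the same in both reactions: `[CH2:9]=[C:6](C)CC`, with a methyl and an ethyl group on C6 and a methylene end at C9. On the left-hand side it stands beside a nitrile oxide, `[CH:4]#[N+:5][O-:1]` in the hydrogen member and `[O-:1][N+:5]#[C:4]Cl` in the chloro member, a chain of C4, N5 and O1 with formal charges on N5 and O1. On the right-hand side each reaction has one molecule, a five-membered ring of O1, N5, C4, C9 and C6: `CC[C@:6]1(C)[CH2:9][CH:4]=[N:5][O:1]1` for the hydrogen member, `CC[C@@:6]1(C)[CH2:9][C:4](Cl)=[N:5][O:1]1` for the chloro member. In both, C4-C9 and O1-C6 are new bonds. C9-C6 drops to a single bond. The triple bond C4-N5 of the left-hand side stands as a double bond on the right-hand side, and the formal charges are gone. The one group changed is the group on C4: a hydrogen atom in the hydrogen member, a chlorine atom in the chloro member. On each side it stands directly on C4, an atom whose bonds change.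

The four reaction energies are electronic energies, computed for the gas phase; which member has the lower, that is the more negative, reaction energy is said only for differences above 1.0 kcal/mol; at neither level is a structure relaxed again: reactants and products stand as optimised at B3LYP-D3(BJ)/def2-SVP; both reaction energies are defined alike: the difference between the separate, relaxed molecules of the two sides, with the left-hand side subtracted. At B3LYP-D3(BJ)/def2-SVP the reaction energy of the hydrogen member is -45.8 kcal/mol and that of the chloro member -57.1 kcal/mol: a difference of 11.3 kcal/mol, and the chloro member lies lower. The hydrogen member has a reaction energy of -41.9 kcal/mol at B3LYP-D3(BJ)/def2-TZVP, the chloro member one of -53.2 kcal/mol: a difference of 11.3 kcal/mol, and the chloro member lies lower. The difference, the chloro member's reaction energy less the hydrogen member's, is what a formal exchange would cost or give: the chloro member's reaction forwards together with the hydrogen member's backwards. Between B3LYP-D3(BJ)/def2-SVP and B3LYP-D3(BJ)/def2-TZVP the shifts in reaction energy are +3.9 kcal/mol for the hydrogen member, +3.9 kcal/mol for the chloro member: the difference stays at -11.3 kcal/mol, the same to the tenth. The count for this class covers 865 pairs built from 961 reactions: the median sizes are 4.4 kcal/mol for the shift of a reaction energy and 0.5 kcal/mol for the change of a difference; in eight pairs out of ten the change stays at 0.9 kcal/mol or less; a lower member can be named at B3LYP-D3(BJ)/def2-SVP in 624 pairs: at B3LYP-D3(BJ)/def2-TZVP the same member is lower in 541, the other in none, and the call is too close in 83; that count includes this pair. Given a further pair from this class, take the difference at B3LYP-D3(BJ)/def2-TZVP to be its value at B3LYP-D3(BJ)/def2-SVP: within 0.9 kcal/mol of that value eight times out of ten; the lower member stays the lower in 541 of 624 pairs that can be ranked; the 0.5 kcal/mol of a difference compares with 4.4 kcal/mol for a reaction energy on its own: at least double; the accuracy of either level is not what these counts test. In this pair the difference is the same to the tenth at both settings, within the rule's 0.9 kcal/mol; the chloro member stays the lower member, at B3LYP-D3(BJ)/def2-SVP and at B3LYP-D3(BJ)/def2-TZVP.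

How often such an estimate holds was counted on some computed cases of the class; for further cases it may hold less often.

B3LYP-D3(BJ)/def2-TZVP puts the reaction energies too high: on the same geometries ωB97M-V/def2-TZVP gives -51.9 kcal/mol for the hydrogen member and -64.4 kcal/mol for the chloro member.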